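Consider the rearrangement `C=[N:6][C:9](C)(O)[C:2](C)(N)[OH:3]>>C=[N:6][C:2](C)(N)[C:9](C)(O)[OH:3]`, in which a hydroxyl oxygen and an imine nitrogen exchange places on two neighbouring carbons. How high is the barrier, and where between reactant and product does the transition state stand? For the convention of the answer, energies are given in electronic energy at B3LYP-D3/TZVP in the gas phase, unless something else is named, and a barrier is counted from the reactant as the data set optimised it on its own. The RGD1 data set reports no path followed from this saddle point at a DFT level; it assigned the saddle point to this reaction with a trained classifier; the energies, at B3LYP-D3/TZVP, are the set's own, and the bond orders and charges are ours, at B3LYP-D3(BJ)/def2-SVP on the set's geometries.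

The solution begins with the drawn structures. In the reactant, C2 carries a methyl group, an amino group and the hydroxyl oxygen O3, and C9 carries a methyl group, a hydroxyl group and the imine nitrogen N6. In the product, N6 is bonded to C2 and O3 is bonded to C9. Two bonds therefore break, C2-O3 and C9-N6, and two new bonds appear, C2-N6 and C9-O3. The bond between C2 and C9 is drawn on both sides. The four reacting atoms form a ring of four atoms at the transition state. Reactant and product are isomers that differ only in which heteroatom is attached to which carbon.

What would such an exchange cost? The forecaster reasoned that breaking two bonds to carbon within a four-membered arrangement should be costly in itself. It reasoned that the amino group remaining on one carbon and the hydroxyl group remaining on the other, with the methyl groups, would stabilise positive charge building up at each carbon. The forecaster thought that the lone pairs of the two migrating atoms could help them bridge the two carbons. The forecaster assumed that the two sides would be close in energy, so that the barrier should reflect the cost of the square arrangement alone. For the geometry, the forecaster expected both breaking bonds to be stretched to partial-bond distances. It reasoned that the carbon-oxygen bond should be the more stretched of the two because it judged oxygen the poorer bridging atom.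

For the energy difference between the two isomers the calculation gives a -0.6 kcal/mol reaction energy in electronic energy at B3LYP-D3/TZVP in the gas phase (between the molecules of the two sides, each as the data set optimised it on its own). For the climb the calculation gives a barrier of 77.6 kcal/mol in electronic energy at B3LYP-D3/TZVP in the gas phase (above the reactant as the data set optimised it on its own). On this height: the blind forecast of 45.0 kcal/mol for the barrier in electronic energy at B3LYP-D3/TZVP in the gas phase (above the reactant as the data set optimised it on its own) was 32.6 kcal/mol too low. For the way back the calculation gives a reverse barrier of 78.2 kcal/mol in electronic energy at B3LYP-D3/TZVP in the gas phase (above the product as the data set optimised it on its own).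

The next question is the geometry of the four-membered ring. The calculation finds 2.40 Å for C2-N6 and 2.09 Å for C9-O3 and 2.21 Å for C2-O3 and 2.24 Å for C9-N6 at the transition state. On the breaking bond to oxygen: the forecast of 1.98 Å for C2-O3 was 0.23 Å too short. On the breaking bond to nitrogen: the forecast of 1.92 Å for C9-N6 was 0.32 Å too short.

How far has each bond changed at the saddle point? Here by bond order is meant the Wiberg bond order in the IAO basis, by charge the IAO charge, at B3LYP-D3(BJ)/def2-SVP on the data set's geometries. For the breaking bonds, C2-O3 has made 83% of its change in bond order at the transition state, and C9-N6 has made 74% of its change in bond order. For the forming bonds, C2-N6 has made 15% of its change in bond order, and C9-O3 has made 28% of its change in bond order. At C2, at the transition state, C2-O3 is further along than C2-N6; at C9, at the transition state, C9-O3 is less advanced than C9-N6. The charges on the two carbons come out as 0.29 e on C2 at the transition state and 0.38 e on C9, and those on the migrating atoms as -0.79 e on O3 and -0.44 e on N6. For the ring as a whole, on average the four forming and breaking bonds stand at 50% of their change in bond order, and the saddle point is central.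

The answer: a barrier of 77.6 kcal/mol in electronic energy at B3LYP-D3/TZVP in the gas phase (above the reactant as the data set optimised it on its own); a central transition state.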